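Question: for the ring closure `C/[C:8](O[C:9](N)=[O:1])=[CH:3]\O>>C[C@:8]12O[C@@:9]1(N)[O:1][C@@H:3]2O`, how high is the barrier at each of the levels applied to one optimised set of structures, and by how much does each of them differ from the geometry's own?

Two bonds have to be made, and none has to be broken. C9-C8 forms and C3-O1 forms. Alongside these, C8-C3 drops to a single bond, and C9-O1 drops to a single bond as well. The reactant `C/[C:8](O[C:9](N)=[O:1])=[CH:3]\O` is an open chain. C8 carries a methyl group and an oxygen atom that links it to C9. C9 carries an amino group and the double bond to O1. C3 is the other end of the alkene and carries a hydroxyl group. In the product `C[C@:8]12O[C@@:9]1(N)[O:1][C@@H:3]2O` the linking oxygen, C8 and C9 make up a ring of three atoms. C8, C9, O1 and C3 make up a second ring of four atoms that shares one edge with it. At the saddle point the reacting atoms C8, C9, O1 and C3 form a ring of four atoms.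

The saddle point and the minima on both sides of it were optimised at B3LYP-D3(BJ)/def2-SVP in the gas phase. Every other level is a single point on those structures. What does each of them say about the height of the saddle point? What does each say about the energy of the bicyclic product against the open chain? By how much does each barrier differ from that of the geometry's own level?

A convention comes before the energies: what follows is electronic energy at B3LYP-D3(BJ)/def2-SVP in the gas phase wherever nothing else is named, with each barrier counted from the minimum at the reactant end of the path. For the barriers, keeping the structures of the saddle point and of the minima on both sides as B3LYP-D3(BJ)/def2-SVP gave them, the barrier in electronic energy above the minimum at the reactant end of the path in the gas phase is 72.7 kcal/mol at B3LYP-D3(BJ)/def2-SVP, 73.3 kcal/mol at B3LYP/def2-SVP, 72.6 kcal/mol at M06-2X/def2-TZVP and 70.3 kcal/mol at ωB97M-V/def2-TZVP.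

The reaction energies are taken in the same order of levels. The geometry's own level yields a 48.6 kcal/mol reaction energy in electronic energy between the minima at the two ends of the path at B3LYP-D3(BJ)/def2-SVP in the gas phase. Without the correction term in its name, the calculation arrives at a 48.6 kcal/mol reaction energy in electronic energy between the minima at the two ends of the path at B3LYP/def2-SVP//B3LYP-D3(BJ)/def2-SVP in the gas phase. Next comes a 42.6 kcal/mol reaction energy in electronic energy between the minima at the two ends of the path at M06-2X/def2-TZVP//B3LYP-D3(BJ)/def2-SVP in the gas phase. The fourth value is a 41.6 kcal/mol reaction energy in electronic energy between the minima at the two ends of the path at ωB97M-V/def2-TZVP//B3LYP-D3(BJ)/def2-SVP in the gas phase.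

Now the shifts of the barrier against the geometry's own level, again in that order. Going from B3LYP-D3(BJ)/def2-SVP to B3LYP/def2-SVP//B3LYP-D3(BJ)/def2-SVP, in electronic energy in the gas phase, moves the barrier, counted from the minimum at the reactant end of the path, by 0.5 kcal/mol, which counts as about the same. Going from B3LYP-D3(BJ)/def2-SVP to M06-2X/def2-TZVP//B3LYP-D3(BJ)/def2-SVP, in electronic energy in the gas phase, moves the barrier, counted from the minimum at the reactant end of the path, by 0.1 kcal/mol, which counts as about the same. Going from B3LYP-D3(BJ)/def2-SVP to ωB97M-V/def2-TZVP//B3LYP-D3(BJ)/def2-SVP, in electronic energy in the gas phase, lowers the barrier, counted from the minimum at the reactant end of the path, by 2.4 kcal/mol.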